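`FC(F)(F)[C:9](C(F)(F)F)=[O+:1][O-:8].CC(C)(C)[OH:6]`

The bonds we have to make are C9-O6 and O8-H6, and the bond we have to break is O6-H6, all of it drawn in `FC(F)(F)[C:9](C(F)(F)F)=[O+:1][O-:8].CC(C)(C)[OH:6]>>CC(C)(C)[O:6][C:9](C(F)(F)F)(C(F)(F)F)[O:1][OH:8]`. As drawn, from left to right, this step is an addition of the O-H bond of a single water or alcohol molecule across a carbonyl oxide, computed in the gas phase.

Let us read the left side of the board atom by atom. The carbonyl oxide is `FC(F)(F)[C:9](C(F)(F)F)=[O+:1][O-:8]`: C9 carries two trifluoromethyl groups and a double bond to O1, O1 bears the formal plus charge, and the terminal O8 bears the formal minus charge. The alcohol is `CC(C)(C)[OH:6]`, with O6 bonded to a tert-butyl group and to H6.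

Now the right side. In `CC(C)(C)[O:6][C:9](C(F)(F)F)(C(F)(F)F)[O:1][OH:8]`, C9 is bonded to O6, to O1 and to both trifluoromethyl groups, and the chain runs on from O1 through O8 to H6. So O6 keeps its tert-butyl group and gives up H6, and the former H6 now sits on O8. The two formal charges of the left side are gone on the right, and C9-O1 drops to a single bond. O6 and H6 each stand in two of the three bonds we named at the start.

Two conventions go up in the corner of the board. Energies are given in electronic energy at B3LYP-D3(BJ)/def2-SVP in the gas phase and a barrier is counted from the complex of the two partners, unless something else is named. By bond order is meant the Wiberg bond order in the IAO basis, by charge the IAO charge.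

Now we walk along the path from the reactant end. The path runs in two stages through a single transition state, with no minimum between them. Where does the transition state lie? The transition state is reached at 43% of the stretch of the path in which the bonds change. In the calculation, with our eye on C9, O8 and H6, at 43% of the stretch of the path in which the bonds change, the electronic energy at B3LYP-D3(BJ)/def2-SVP in the gas phase is 3.0 kcal/mol above the complex of the two partners, with C9-O6 at 1.98 Å (bond order 0.34), O8-H6 at 1.64 Å (0.18), O6-H6 at 1.02 Å (0.69). How high is the barrier? The climb comes out as a 3.0 kcal/mol barrier at B3LYP-D3(BJ)/def2-SVP in the gas phase, in electronic energy, above the complex of the two partners. Beside it we write a 2.9 kcal/mol barrier at ωB97M-V/def2-TZVP//B3LYP-D3(BJ)/def2-SVP in the gas phase, in electronic energy, above the complex of the two partners.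

How far have the bond changes come at the transition state? Judged by how far the bond changes have come at the transition state, 23% on average (under 40% early, over 60% late), the transition state is early; the per cent of the stretch says where it lies on the way, which is another measure.

Do O8-H6 and O6-H6 change together or one after the other? Along the path O8-H6 and O6-H6 change together. And by which point of the stretch has each of the three bonds made half of its change? C9-O6 has made half of its change by 56% of the stretch of the path in which the bonds change; for H6, O8-H6 has made half of its change by 58% of that stretch, and O6-H6 has made half of its change by 58% of that stretch.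

Next we keep our eye on H6 and on C9, and in the calculation at 76% of the stretch of the path in which the bonds change, the electronic energy at B3LYP-D3(BJ)/def2-SVP in the gas phase is 20.6 kcal/mol below the complex of the two partners, with C9-O6 at 1.62 Å (bond order 0.83), O8-H6 at 1.00 Å (0.73), O6-H6 at 1.62 Å (0.13). The path goes on beyond the point at 76% of that stretch: the energy there is still 21.6 kcal/mol above the minimum at the product end of the path. The calculation gives a reaction energy of -42.2 kcal/mol at B3LYP-D3(BJ)/def2-SVP in the gas phase, in electronic energy, between the minima at the two ends of the path.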